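`C[C:2](/[CH:6]=[C:1](/C(F)(F)F)[CH:4]=[CH2:7])=[C:9]=O`

The bond to be made is C9-C7, and no bond is to be broken outright, in the step drawn as `C[C:2](/[CH:6]=[C:1](/C(F)(F)F)[CH:4]=[CH2:7])=[C:9]=O>>C[C:2]1=[CH:6][C:1](C(F)(F)F)=[CH:4][CH2:7][C:9]1=O`. As drawn, from left to right, this step is a six-electron ring closure of a dienylketene to a cyclohexa-2,4-dienone. The reactant is an open chain of six carbons with the trifluoromethyl group on C1. At one end stands the ketene unit: C9 is doubly bonded to oxygen and to C2. C2 carries a methyl group and a single bond to C6. C6 bears one hydrogen and is doubly bonded to C1, and C1 is singly bonded to C4. C4 bears one hydrogen and is doubly bonded to C7, the methylene end of the chain. C9-C7 joins the two ends of this chain. In the same step C9-C2 drops to a single bond, C6-C1 drops to a single bond and C4-C7 drops to a single bond. C2-C6 rises to a double bond, and C1-C4 rises to a double bond. The product holds a new six-membered carbon ring, in which C9 is a ketone carbon and C7 is a ring methylene. In this class one molecule passes through the saddle point; its barriers here are measured from the reactant at its lowest located minimum, at B3LYP-D3(BJ)/def2-SVP, on that level's own geometries and harmonic frequencies, the gas ideal at 1 atm, 298.15 K. The Gibbs free energy of activation is the electronic barrier plus the changes in zero-point energy and thermal enthalpy, plus the entropy term, which is minus the temperature times the change in entropy. A correction of +0.2 kcal/mol leads from this step's barrier of 8.3 kcal/mol in electronic energy to 8.5 kcal/mol in free energy. A lone molecule gives up neither its translation nor much of its rotation on the way up, so the entropy term stays small: +1.3 kcal/mol. Among 122 steps of this class the correction runs from +0.5 kcal/mol to +2.1 kcal/mol in four cases of five, with +1.3 kcal/mol as its median; the step told here lies under that range. An estimate for a further step of the class: its electronic barrier and 1.3 kcal/mol on top, give or take 0.8 kcal/mol; at least four counted steps in five bear that out. Applied here the rule yields 9.6 kcal/mol, the calculation 8.5 kcal/mol; that leaves 1.1 kcal/mol, which is outside the margin.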